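At the reactant end of the path stands the open chain `C[C:7](C)=[C:2](O)[NH:1][N:8]=[CH2:9]`. Read along its backbone, the carbon C7 bears two methyl groups and is drawn with a double bond to C2. C2 carries the hydroxyl group and is joined to N1. N1 holds a hydrogen atom and is linked to N8. N8 is drawn with a double bond to the methylene carbon C9, where the chain ends.

The product is `C[C:7]1(C)[CH2:9][N:8]=[NH+:1][C-:2]1O`. C7 and C9 are the two ends of a chain of five atoms, so joining them closes a ring of five atoms. C7-C9 forms. C2-C7 drops to a single bond. C9-N8 drops to a single bond as well, and N1-N8 rises to a double bond. In the drawn product N1 carries a positive formal charge and C2 a negative one, and both methyl groups still stand on C7.

Three things are open. How high is the climb to the ring? Where on the path does the transition state lie? Do the bond changes come in one sweep or in separate portions?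

Two conventions are needed for what comes next. For the bonding, the bond orders are of Wiberg's kind, in the IAO basis and the charges are IAO charges. For the heights, energies are given in electronic energy at B3LYP-D3(BJ)/def2-SVP in the gas phase, unless something else is named, and a barrier is counted from the minimum at the reactant end of the path.

The thing to look at along the path is the gap between the two chain ends, C7 and C9, and what the molecule has paid by then. The calculation gives a point near the start: 27% into the stretch of the path in which the bonds change, the electronic energy at B3LYP-D3(BJ)/def2-SVP in the gas phase stands at 30.2 kcal/mol above the minimum at the reactant end of the path; C7-C9 is 2.55 Å long (bond order 0.16).

How high is the top? For the ring closure the calculation gives a barrier of 37.7 kcal/mol in electronic energy above the minimum at the reactant end of the path at B3LYP-D3(BJ)/def2-SVP in the gas phase. On the same geometries a second method gives a barrier of 40.1 kcal/mol in electronic energy above the minimum at the reactant end of the path at ωB97M-V/def2-TZVP//B3LYP-D3(BJ)/def2-SVP in the gas phase.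

Where is that top? According to the calculation, the transition state lies at 56% of the stretch of the path in which the bonds change. As for its character, judged by how far the bond changes have come, the transition state is central.

How does the new bond stand relative to that place? By the calculation, C7-C9 is half changed at 57% of the stretch of the path in which the bonds change.

Do the changes come in portions? The calculation finds that along the path the bonds change in one stage.

What remains is the product side of the path, where the ring is drawn closed and the same two carbon atoms are again the place to look. The calculation gives a point close to the end: 95% into the stretch of the path in which the bonds change, the electronic energy at B3LYP-D3(BJ)/def2-SVP in the gas phase stands at 23.7 kcal/mol above the minimum at the reactant end of the path; C7-C9 is 1.71 Å long (bond order 0.89).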